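`CC[C@H:2](C(C)C)[C:4](=O)[CH:7]=[N+:1]=[N-:3]`

The bonds to be made and broken are C2-C7, C2-C4 and C7-N1 in `CC[C@H:2](C(C)C)[C:4](=O)[CH:7]=[N+:1]=[N-:3]>>CC[C@H:2](C(C)C)[CH:7]=[C:4]=O.[N:1]#[N:3]`. As drawn, from left to right, this step is a Wolff rearrangement.

What is the starting molecule? It is a diazo ketone. C4 is the carbonyl carbon. On one side it is joined to C2, a stereocentre that carries one hydrogen, an ethyl group and an isopropyl group. On the other side it is joined to C7, which carries one hydrogen and the diazo group. N1 is bound to C7 and bears the formal positive charge; N3 stands at the end of the chain and bears the formal negative charge.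

Which drawn connections change? C2-C4 breaks and C7-N1 breaks, while C2-C7 forms. The carbon C2 thus moves from C4 to C7, and the two nitrogens leave.

What is new in the products? C4-C7 rises to a double bond, giving a ketene in which C4 bears only C7 and the oxygen. N1-N3 rises to a triple bond, in free dinitrogen.

The geometries come from B3LYP-D3(BJ)/def2-SVP; the barriers, electronic energies in the gas phase, count from the reactant at its lowest located minimum. 35.6 kcal/mol at M06-2X/def2-TZVP, 31.7 kcal/mol at ωB97M-V/def2-TZVP: this step's barrier moves by -3.9 kcal/mol between the two. Computed alike, 110 steps of its class show a median move of -4.0 kcal/mol; the middle eight tenths reach from -4.3 kcal/mol to -3.7 kcal/mol: this step lies inside that span. On a next step computed alike the M06-2X/def2-TZVP barrier and the class's median together estimate the barrier that ωB97M-V/def2-TZVP would give, allowance 0.3 kcal/mol: in the class itself that held for eight of ten or more of the steps. This step itself: 35.6 kcal/mol at M06-2X/def2-TZVP against 31.7 kcal/mol at ωB97M-V/def2-TZVP, 3.9 kcal/mol apart; with the median added 31.6 kcal/mol, 0.1 kcal/mol apart: within the allowance. The 110 steps counted include this step.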